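The forecaster thought first of the two molecules that meet and of what they would exchange. The reaction as drawn is `[H]/[N:9]=[CH:8]\C.C[CH:7](C)[CH2:6][OH:5]>>C[CH:8]([NH2:9])[CH:7](C)C.[O:5]=[CH2:6]`. Partner A is `C[CH:7](C)[CH2:6][OH:5]`, which bears H5, O5, C6 and C7, and partner B is `[H]/[N:9]=[CH:8]\C`, which bears C8 and N9. Reading the labels, H5 leaves O5 for N9, and C7 leaves C6 for C8. Two bonds form, C7-C8 and H5-N9, and two break, C7-C6 and O5-H5. C6-O5 rises to a double bond and C8-N9 drops to a single bond. The reacting atoms H5, O5, C6, C7, C8 and N9 form a ring of six atoms at the transition state.

The forecaster pictured one cyclic motion in which partner A would donate both pieces at once. The forecaster judged that a saturated carbon in the place of a migrating hydrogen would decide the barrier. A hydrogen should bridge two carbons at small cost with its spherical orbital. A tetrahedral carbon would have to pass through a pentacoordinate-like arrangement with a strongly directional orbital. The forecaster concluded that breaking and making carbon-carbon bonds across the ring at once would be very costly. The barrier was expected to lie above those of ordinary hydrogen-transfer versions. The forecaster argued that the bonds gained and lost on the two sides should come close to balancing. Such a balance should put the transition state near the middle of the path. At that point C7-C6 should be stretched beyond its normal length, and H5-N9 should be partly made.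

Energies come next. Unless something else is named, an energy here is an electronic energy at ωB97M-V/def2-TZVP on geometries from B3LYP-D3(BJ)/def2-SVP in the gas phase, and a barrier is counted from the separated molecules. The overall step carries a reaction energy of 0.7 kcal/mol in electronic energy between the separate, relaxed molecules of the two sides at ωB97M-V/def2-TZVP//B3LYP-D3(BJ)/def2-SVP in the gas phase. For the saddle point itself, keeping the structures of the saddle point and of the minima on both sides as B3LYP-D3(BJ)/def2-SVP gave them, the barrier in electronic energy above the separated molecules in the gas phase is 59.6 kcal/mol at B3LYP-D3(BJ)/def2-SVP, 72.8 kcal/mol at M06-2X/def2-TZVP and 73.6 kcal/mol at ωB97M-V/def2-TZVP. The blind forecast of 58.0 kcal/mol for the barrier in electronic energy above the separated molecules at ωB97M-V/def2-TZVP//B3LYP-D3(BJ)/def2-SVP in the gas phase lies 15.6 kcal/mol under the calculated value. The next question is how the partners share the cost of reaching the saddle point. The 131.2 kcal/mol of electronic energy to distort partner A, the 9.1 kcal/mol of electronic energy to distort partner B and the electronic interaction energy of -80.7 kcal/mol between them add up to the barrier of 59.6 kcal/mol in electronic energy above the separated molecules at B3LYP-D3(BJ)/def2-SVP in the gas phase.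

The geometry of the ring comes after the energies. On the nitrogen side, the path runs through H5-N9 measuring 1.02 Å at the product end of the path and H5-N9 measuring 1.07 Å at the transition state. The forecast of 1.30 Å for H5-N9 is 0.23 Å longer than the calculated value. At the carbon that departs from C6, the optimised structure has C7-C6 measuring 1.54 Å at the reactant end of the path and C7-C6 measuring 2.27 Å at the transition state. The forecast of 2.15 Å for C7-C6 is 0.12 Å shorter than the calculated value and counts as a hit. The ring also contains C7-C8 measuring 2.63 Å and O5-H5 measuring 1.51 Å.

Electronic structure gives a further view of the same saddle point. Bond orders are Wiberg bond orders in the IAO basis and charges are IAO charges, at B3LYP-D3(BJ)/def2-SVP. The two forming bonds show C7-C8 with a bond order of 0.29 at the transition state and H5-N9 with a bond order of 0.70. The two breaking bonds show C7-C6 with a bond order of 0.40 and O5-H5 with a bond order of 0.19. The two bonds that change their order show C6-O5 with a bond order of 1.54 and C8-N9 with a bond order of 1.51. The carbon that migrates carries C7 with a charge of -0.09 e at the reactant end of the path and C7 with a charge of -0.25 e at the transition state. Between the molecules, partner A has taken up 0.16 e of charge at the transition state, and partner B has given up 0.16 e of charge at the transition state. On the orbital side, the gap from the HOMO of partner A to the LUMO of partner B at B3LYP-D3(BJ)/def2-SVP, 7.2 eV, is smaller than the gap from the HOMO of partner B to the LUMO of partner A at B3LYP-D3(BJ)/def2-SVP, 8.3 eV.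

The position of the saddle point on the path remains to be settled, bond by bond. C7-C8 has covered 30% of the way to its product bond order at the transition state, and C7-C6 has covered 59% of the way to its product bond order. H5-N9 has covered 75% of the way to its product bond order, and O5-H5 has covered 78% of the way to its product bond order. In sequence, along the path H5-N9 changes before C7-C8, and along the path O5-H5 and H5-N9 change together. The path has a single stage, with a synchronicity of 0.82 at the transition state. On average the four forming and breaking bonds stand at 60% of their change in bond order at the transition state. The blind forecast that the transition state would be central does not hold: this is a late transition state.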